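On seeing `N#Cc1cccc(-c2ccc[c:9](-[c:1]3[n:2][o:3][c:4](=O)[o:7]3)c2)c1>>N#Cc1cccc(-c2ccc[c:9]([N:2]=[C:1]=[O:7])c2)c1.O=[C:4]=[O:3]`, the forecaster thought of the ring bond N2-O3 as the weakest bond on offer. The step drawn here, read from left to right, is a loss of carbon dioxide from a dioxazolone to an isocyanate (the Lossen type). The five-membered ring on the left holds C1, N2, O3, C4 and O7, and C4 carries a further oxygen as a carbonyl group. C1 is joined to the aryl carbon C9, whose ring bears a second aryl ring with a cyano group. As drawn, C9-N2 forms, while C9-C1, N2-O3 and C4-O7 break. The two products are `N#Cc1cccc(-c2cccc(N=C=O)c2)c1` and `O=C=O`.

The forecaster reasoned that breaking N2-O3 would leave N2 short of electrons and would pull the aryl group across from C1. The forecaster expected C9-N2 to stay long at the saddle point since the migration would be only partly developed. The forecaster assumed that C4-O7 would lengthen only moderately. It reasoned that O3 would become a good leaving fragment only once it had separated from nitrogen. For the height of the barrier, the forecaster reasoned that rings of this kind need heating to lose carbon dioxide. The forecaster argued that the cyano group would slow the migration slightly since a migrating aryl group moves with its electron pair. The forecaster expected that effect to stay small across the link between the two aryl rings. The forecaster inferred its figure for the barrier from that need for heat. The forecaster concluded that the transition state would be central, clearly like neither the reactant nor the product.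

The calculation can now be taken item by item, beginning with the energies. What follows is electronic energy at ωB97M-V/def2-TZVP on geometries from B3LYP-D3(BJ)/def2-SVP in the gas phase wherever nothing else is named, with each barrier counted from the reactant at its lowest located minimum. Between the two sides of the equation lies a reaction energy of -38.3 kcal/mol in electronic energy between the separate, relaxed molecules of the two sides at ωB97M-V/def2-TZVP//B3LYP-D3(BJ)/def2-SVP in the gas phase. The climb to the saddle point is the next matter. The barrier in electronic energy above the reactant at its lowest located minimum in the gas phase, always with the saddle point and the minima on both sides as optimised at B3LYP-D3(BJ)/def2-SVP, comes to 42.4 kcal/mol at B3LYP-D3(BJ)/def2-SVP, 41.7 kcal/mol at B3LYP/6-31G(d), 49.8 kcal/mol at M06-2X/def2-TZVP, 45.9 kcal/mol at ωB97X-D/def2-TZVP and 45.0 kcal/mol at ωB97M-V/def2-TZVP. The blind forecast of 33.0 kcal/mol for the barrier in electronic energy above the reactant at its lowest located minimum at ωB97M-V/def2-TZVP//B3LYP-D3(BJ)/def2-SVP in the gas phase lies 12.0 kcal/mol under the calculated value.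

The geometry of the saddle point comes next, and the bond being made is the natural place to begin. The optimised structure has C9-N2 measuring 2.15 Å at the transition state, and the path ends with C9-N2 measuring 1.39 Å at the product end of the path. The blind forecast of 2.05 Å for C9-N2 at the transition state is 0.10 Å shorter than the calculated value and counts as a hit. On the far side of the ring, the path starts from C4-O7 measuring 1.38 Å at the reactant end of the path and passes through C4-O7 measuring 2.14 Å at the transition state. The forecast of 1.55 Å for C4-O7 is 0.59 Å shorter than the calculated value. The ring's nitrogen-oxygen bond starts from N2-O3 measuring 1.40 Å at the reactant end of the path and reaches N2-O3 measuring 1.93 Å at the transition state. The bond that holds the aryl group to the ring starts from C9-C1 measuring 1.46 Å at the reactant end of the path and reaches C9-C1 measuring 1.53 Å at the transition state.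

Lengths alone leave open how far each bond has travelled, and bond orders take up that question. Bond orders are Wiberg bond orders in the IAO basis and charges are IAO charges, at B3LYP-D3(BJ)/def2-SVP. The three bonds that break appear in the computed saddle point with a C9-C1 bond order of 0.85 at the transition state, an N2-O3 bond order of 0.35 and a C4-O7 bond order of 0.20, and the incoming bond has a C9-N2 bond order of 0.17. The same structure carries a C1-O7 bond order of 1.50 and an O3-C4 bond order of 1.67. The oxygen atoms of the ring can be followed through their charges: O7 goes from a charge of -0.30 e on O7 at the reactant end of the path to a charge of -0.47 e on O7 at the transition state, and O3 goes from a charge of -0.21 e on O3 at the reactant end of the path to a charge of -0.30 e on O3 at the transition state.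

Progress along the path puts these values on one scale. C9-N2 stands at 15% of its change in bond order, and C9-C1 stands at 21% of its change in bond order. N2-O3 stands at 65% of its change in bond order, and C4-O7 stands at 80% of its change in bond order. Along the path the bonds change in one stage. Along the path C4-O7 changes before C9-N2, and along the path C9-C1 lags behind N2-O3. On average the four forming and breaking bonds stand at 45% of their change in bond order at the transition state. The blind forecast that the transition state would be central holds: this is a central transition state.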